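In `C#[C:5][O:4]C.C[C:8](N)=[O:2]>>C#[C:5][O:2][C@@:8](C)(N)[O:4]C`, which bonds have to be made and broken among O4, C5, O2 and C8? In this step two carbon-oxygen bonds form, a carbon-oxygen bond breaks and a carbon-oxygen double bond becomes a single bond; the steps of its class, steps that start from two molecules, taken from a public data set and computed anew, all share this pattern of bonds between the same elements. The sorting looks at the changing bonds and at which of them share an atom, at nothing beyond in the molecules; the members hold up to 10 non-hydrogen atoms.

What does each partner bring to the step? One partner is methoxyacetylene. You can read C5 as the inner carbon of a terminal triple bond; the outer carbon of that triple bond carries one hydrogen, and C5 holds O4, an ether oxygen that carries a methyl group. The other partner is acetamide. Its C8 carries a methyl group and an amino group and is doubly bonded to O2, and O2 has no other bond. Neither molecule holds a ring, and neither bears a charge as drawn.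

What happens at O4? O4-C5 breaks and O4-C8 forms, which hands the methoxy group from C5 to C8. And at O2? C5-O2 forms, and C8-O2 drops to a single bond. Where do these four atoms meet? At the saddle point the reacting atoms form a ring of four atoms, running C5, O4, C8, O2. What is new in the product? C8 now bears four different groups: methyl, amino, methoxy and O2, and it is a stereocentre as drawn. O2 is now an ether oxygen that links C8 to the ethynyl group through C5.

Gas phase, electronic energies, barriers from the separated molecules; the geometries come from B3LYP-D3(BJ)/def2-SVP. From B3LYP/def2-SVP to B3LYP-D3(BJ)/def2-SVP this step's barrier goes from 59.7 kcal/mol to 54.4 kcal/mol: by -5.3 kcal/mol. The class's own record, 102 steps computed alike: a median move of -4.5 kcal/mol, eight of ten from -6.0 kcal/mol to -3.7 kcal/mol: this step lies inside that span. Take the barrier at B3LYP/def2-SVP of a next step computed alike and add the median of its class; the barrier at B3LYP-D3(BJ)/def2-SVP should lie within 1.5 kcal/mol of that: eight of ten or more of the counted steps lay inside. With nothing added this step's barriers at B3LYP/def2-SVP and at B3LYP-D3(BJ)/def2-SVP lie 5.3 kcal/mol apart; adding the median gives 55.2 kcal/mol and leaves 0.8 kcal/mol: within the allowance. This step belongs to the 102 steps counted.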